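`CCOc1cc[c:2](-[c:1]2[n:9][o:4][c:8](=O)[o:3]2)o1`

Start with what is drawn, and trust nothing else yet. The five-membered ring holds C1, N9, O4, C8 and O3, with N9 bonded to O4 and C8 carrying a carbonyl oxygen. C1 sits between N9 and O3, and it bears the furan through C2. That furan has its ring oxygen next to C2, and an ethoxy group stands on the furan carbon at the other side of that oxygen.

The reaction as drawn is `CCOc1cc[c:2](-[c:1]2[n:9][o:4][c:8](=O)[o:3]2)o1>>CCOc1cc[c:2]([N:9]=[C:1]=[O:3])o1.O=[C:8]=[O:4]`.

As drawn, from left to right, this step is a loss of carbon dioxide from a dioxazolone to an isocyanate (the Lossen type).

Four bonds are marked: C2-N9 forms, while C2-C1, N9-O4 and C8-O3 break. The furan thus leaves C1 for N9, and C8 departs with O4 and its carbonyl oxygen as carbon dioxide. N9, C1 and O3 stay on as the isocyanate.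

The forecaster reasoned that N9-O4 was the weakest link in the ring. From the structures one would expect that bond to stretch before C8-O3 gives way. The forecaster argued that the furan with its ethoxy group would make C2 a good migrating centre. That should lower the barrier. The transition state should stand roughly midway between the two ends of the path. The forecaster expected two stages through a single saddle point, with carbon dioxide leaving and the furan shift completing afterwards.

Now to the calculation. For what comes next, energies are given in electronic energy at B3LYP-D3(BJ)/def2-SVP in the gas phase and a barrier is counted from the minimum at the reactant end of the path, unless something else is named. Bond orders are Wiberg bond orders in the IAO basis and charges are IAO charges.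

Where does the transition state lie? The transition state is reached at 27% of the stretch of the path in which the bonds change.

At that point, how do C2-N9, C2-C1, N9-O4 and C8-O3 stand? 27% into the stretch of the path in which the bonds change, the electronic energy at B3LYP-D3(BJ)/def2-SVP in the gas phase stands at 36.9 kcal/mol above the minimum at the reactant end of the path; C2-N9 is 2.05 Å long (bond order 0.26), C2-C1 is 1.48 Å long (0.92), N9-O4 is 1.98 Å long (0.34), C8-O3 is 1.85 Å long (0.38).

How high is the saddle? The calculation returns a 41.0 kcal/mol barrier in electronic energy above the minimum at the reactant end of the path at ωB97M-V/def2-TZVP//B3LYP-D3(BJ)/def2-SVP in the gas phase, beside a 36.9 kcal/mol barrier in electronic energy above the minimum at the reactant end of the path at B3LYP-D3(BJ)/def2-SVP in the gas phase. The blind forecast of 29.0 kcal/mol for the barrier in electronic energy above the minimum at the reactant end of the path at B3LYP-D3(BJ)/def2-SVP in the gas phase lies 7.9 kcal/mol under the calculated value.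

As for its place on the path, the blind forecast that the transition state would be central holds: the four forming and breaking bonds have made 42% of their change in bond order at the transition state, on average: by that measure (under 40% early, over 60% late) it is central; where it lies on the way, in per cent of the stretch, is another measure.

Do N9-O4 and C8-O3 really part one after the other? The blind forecast that N9-O4 would change before C8-O3 along the path does not hold: along the path N9-O4 and C8-O3 change together. In figures, N9-O4 reaches half of its change at 21% of the stretch of the path in which the bonds change, and C8-O3 reaches half of its change at 22% of that stretch.

Does the new bond at N9 wait for that ring opening? Along the path N9-O4 changes before C2-N9.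

And how does C2-N9 stand against C2-C1? Along the path C2-N9 changes before C2-C1.

What does C2-C1 look like further down the path? 74% into the stretch of the path in which the bonds change, the electronic energy at B3LYP-D3(BJ)/def2-SVP in the gas phase stands at 2.3 kcal/mol below the minimum at the reactant end of the path; C2-N9 is 1.46 Å long (bond order 0.89), C2-C1 is 1.67 Å long (0.46), N9-O4 is 2.65 Å long (0.00), C8-O3 is 2.44 Å long (0.02).

From the point at 74% of that stretch the energy has 43.0 kcal/mol yet to fall to the minimum at the product end of the path.

The step as drawn carries a reaction energy of -45.3 kcal/mol in electronic energy between the minima at the two ends of the path at B3LYP-D3(BJ)/def2-SVP in the gas phase.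

How many stages does the path have? The blind forecast that the path would run in two stages does not hold: the path has a single stage.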